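Look at `Cl[C:10]([CH:7]=[C:8]=[O:1])=[O:5].C[Si](C)(C)[C:6]#[CH:3]>>C[Si](C)(C)[c:6]1[o:5][c:10](Cl)[cH:7][c:8](=[O:1])[cH:3]1` and start with the bonds you have to make: O5-C6 and C8-C3, both new on the product side. As drawn, from left to right, this step is a [4+2] cycloaddition of an alpha-oxoketene with an alkyne to a 4H-pyran-4-one.

What are you starting from? On the left stands the alpha-oxoketene `[O:1]=[C:8]=[CH:7][C:10](=[O:5])Cl`: C8 is its central ketene carbon, and O5 is the carbonyl oxygen on C10, the carbon that carries the chlorine. Its partner is the alkyne `[CH:3]#[C:6][Si](C)(C)C`, a molecule with the trimethylsilyl group on C6 and a hydrogen on the terminal carbon, C3.

And what do you end with? The right side holds one molecule, `C[Si](C)(C)c1cc(=O)cc(Cl)o1`, built on a six-membered ring. Does any atom leave? None does: every atom of both molecules stands in that product.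

Which bonds have to break, then? No pair of atoms bonded on the left comes apart on the right, so what is lost is multiple bonding. The double bond O5-C10 drops to a single bond, and C7-C8 drops to a single bond as well, while C10-C7 rises to a double bond. The triple bond C6-C3 is drawn as a double bond on the product side. O5, a carbonyl oxygen on the left, is the ring oxygen on the right, and C8, a ketene carbon on the left, is the ring's carbonyl carbon.

Both reaction energies are taken between the separate, relaxed molecules of the two sides, the reactant side's energy being taken off the product side's; the class is one in which two molecules become one; the geometries, the harmonic frequencies and the energies all come from one level, B3LYP-D3(BJ)/def2-SVP in the gas phase. In electronic energy the reaction energy is -44.6 kcal/mol, with zero-point energy -39.8 kcal/mol: this step's correction comes to +4.8 kcal/mol. Every vibration keeps some energy even at absolute zero, its zero-point energy; where two molecules join, part of their translation and rotation turns into new vibrations, which add to the product side's zero-point energy. Over all 22,029 computed steps in which two molecules become one, whatever their class, none larger than 28 non-hydrogen atoms, the median correction is +4.5 kcal/mol, four in five from +3.4 kcal/mol to +5.6 kcal/mol; a step of an unknown class can go by this: add 4.5 kcal/mol to its electronic reaction energy, give or take 1.1 kcal/mol. That count is mostly of cycloadditions, though, and a whole class of any kind can lie outside its margin. Among 277 counted steps of this class the median correction is +5.6 kcal/mol; +5.1 kcal/mol to +6.2 kcal/mol holds four in five; the step told here stands under that range. The reaction energy with zero-point energy of a further step of this class is estimated by its electronic reaction energy plus 5.6 kcal/mol, the margin being 0.6 kcal/mol, that range's farthest reach from its median; both margins are on the correction between the two kinds of energy, neither on the level's own error. Here the rule by the count of molecules yields -40.1 kcal/mol and the calculation -39.8 kcal/mol: a gap of 0.3 kcal/mol, inside that rule's margin of 1.1 kcal/mol. By the class's rule the estimate is -44.6 kcal/mol plus 5.6 kcal/mol, or -39.0 kcal/mol: a gap of 0.8 kcal/mol to the computed -39.8 kcal/mol, outside that rule's margin of 0.6 kcal/mol; of the two the rule by the count of molecules lands nearer.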